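The forecaster had the drawn structures, the list of bonds that change, and the method; it had no energy, no length and no bond order from the calculation. What anyone can read from the drawing is this: partner A is `N#C[c:7]1[cH:5][cH:6]o[cH:9]1`, which bears C5, C6, C7 and C9, and partner B is `[CH2:3]=[CH:4]C(N)=O`, which bears C3 and C4. Partner A is a five-membered ring with one oxygen, and its cyano group stands on C7. C6 and C9 are the two ring carbons next to that oxygen. In partner B the amide group stands on C4, and C3 is the free methylene end. The whole change is `N#C[c:7]1[cH:5][cH:6]o[cH:9]1.NC(=O)[CH:4]=[CH2:3]>>N#C[C:7]1=[CH:5][C@H:6]2O[C@@H:9]1[C@H:4](C(N)=O)[CH2:3]2`.

Which bonds are made? C6-C3 forms and C9-C4 forms, so the oxygen becomes a bridge in a bicyclic product. At the saddle point the reacting atoms make up a ring of six atoms, in the exo arrangement with partner B s-cis.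

How high did the climb look from the structures alone? The forecaster reasoned that the oxygen ring would be a reluctant four-carbon component, since it would have to give up the stabilisation of its cyclic conjugation. It thought that the cyano group would make the ring poorer in electrons, and that pairing it with an alkene also short of electrons should count against the reaction a second time. The barrier was therefore expected to lie above that of the parent ring with a simple acrylate.

What did it picture for the two new bonds? The forecaster argued that the amide group should polarise the alkene so that C3 would engage C6 more readily. It reasoned that the amide substituent would slow the approach at C4, and that the cyano group on C7 should hold back the C9 side as well. C6-C3 was thus expected to be the shorter contact and C9-C4 the longer one at the saddle point. With partial bonds of that kind, the forecaster judged that the saddle point would stand midway along the path.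

Now the geometry of the optimised saddle point. For the bond to the methylene end it has a C6-C3 distance of 2.05 Å at the transition state. On this distance, the forecast of 2.18 Å for C6-C3 came out 0.13 Å too long, which counts as a hit.

The bond to the amide-bearing carbon comes next, with a C9-C4 distance of 2.18 Å. The forecast of 2.45 Å for C9-C4 came out 0.27 Å too long.

How far along is the bonding? A convention is needed: charges are IAO charges and bond orders are Wiberg bond orders in the IAO basis, at B3LYP-D3(BJ)/def2-SVP. In these terms C6-C3 has covered 50% of the way to its product bond order at the transition state, and C9-C4 has covered 42% of the way to its product bond order. For the pair, on average the two forming bonds stand at 46% of their change in bond order. As to where the saddle point stands on the path, the blind forecast that the transition state would be central holds: the saddle point is central.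

The energy remains, and its convention is stated once: the level is M06-2X/def2-TZVP//B3LYP-D3(BJ)/def2-SVP in the gas phase and the energies are given in enthalpy, unless something else is named; a barrier is counted from the separated molecules. The calculation finds a 20.1 kcal/mol barrier in enthalpy above the separated molecules at M06-2X/def2-TZVP//B3LYP-D3(BJ)/def2-SVP in the gas phase. Set against that number, the blind forecast of 24.0 kcal/mol for the barrier in enthalpy above the separated molecules at M06-2X/def2-TZVP//B3LYP-D3(BJ)/def2-SVP in the gas phase came out 3.9 kcal/mol too high.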